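Let us put two drawings on the board: `N#C[C@@H]1[CH2:4][C@@H:3]1[CH:10]=O>>N#CC1[CH:4]=[CH:3]1.O=[CH2:10]` and, beside it, `N[c:13]1[n:11][cH:5][n:1][nH:2]1>>[N+:1](#[CH:5])[NH-:2].N[C:13]#[N:11]`. Which has the higher barrier, the cyclopropane carbaldehyde that casts off formaldehyde or the aminotriazole that splits into two fragments, in electronic energy and in free energy, and what happens to the gap between the two on the way?

We call the left drawing the first reaction and the right one the second reaction, and we begin at the left. The reactant `N#C[C@@H]1[CH2:4][C@@H:3]1[CH:10]=O` is a cyclopropane, a ring of three carbon atoms. One ring carbon bears a cyano group. Its neighbour C3 bears an aldehyde group whose carbon is C10. The remaining ring carbon, C4, is a methylene that holds H4 and a second hydrogen. The two substituted ring carbons are each drawn with a defined configuration. Now we follow the hydrogen with the marker. C4-H4 breaks. C10-H4 forms. The hydrogen leaves the ring methylene and ends on the aldehyde carbon. C10-C3 breaks, and with it the aldehyde carbon is cut loose from the ring. C3-C4 rises to a double bond. What we have at the end are two molecules: `N#CC1[CH:4]=[CH:3]1`, a cyclopropene that still carries the cyano group on its saturated carbon, and `O=[CH2:10]`, formaldehyde, one of whose two hydrogens is H4. The cyano group and the carbonyl double bond are drawn the same on both sides of the arrow. At the saddle point the reacting atoms C3, C4, H4 and C10 form a ring of four atoms.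

We move to the second reaction. The reactant `N[c:13]1[n:11][cH:5][n:1][nH:2]1` is a triazole, a five-membered ring of three nitrogen and two carbon atoms. C13 bears an amino group outside the ring and sits between N11 and N2, and N2 holds the ring's own hydrogen. N2 is bonded to N1, N1 to C5, and C5, which holds a hydrogen, is bonded to N11, and there the ring is closed. Two ring bonds go. C13-N2 breaks. N11-C5 breaks. Every hydrogen stays on the atom that held it at the start. The ring comes apart into a fragment of two ring atoms and a fragment of three. `N[C:13]#[N:11]` is cyanamide: C13 keeps its amino group and is drawn with a triple bond to N11. `[N+:1](#[CH:5])[NH-:2]` holds C5, N1 and N2 in a chain, with a triple bond drawn between C5 and N1, a formal positive charge on N1 and a formal negative charge on N2, which keeps its hydrogen. At the saddle point the reacting atoms N1, N2, C13, N11 and C5 form a ring of five atoms.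

Now we step back and look at the two drawings side by side. In both, one ring compound goes in and two molecules come out, and in both, two bonds break. In the first reaction a new bond forms too, the one that takes up the hydrogen; in the second reaction the arrow shows bond breaking alone, with the remaining ring bonds redrawn. The three-membered ring stays closed through the first reaction and ends with a double bond in it; the triazole ring is gone at the end of the second reaction. The products of the first reaction are drawn free of formal charges, and one product of the second reaction carries two. Read off the arrows, one or more of the bonds that form or break in the first reaction end at a hydrogen atom, in the second reaction none does; both start from one molecule and end as more than one.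

The level is ωB97M-V/def2-TZVP on geometries from B3LYP-D3(BJ)/def2-SVP in the gas phase throughout; each barrier is counted from the minimum at the reactant end of the path. Zero-point and thermal terms come from a frequency calculation at B3LYP-D3(BJ)/def2-SVP, at 298.15 K. From electronic energy to free energy, the first reaction's barrier in kcal/mol reads 99.7 (electronic energy), 94.6 (zero-point energy added), 94.7 (enthalpy), 94.7 (free energy, harmonic, 1 atm), 94.6 (free energy, low modes after Grimme, 1 M). The barrier of the second reaction, kind by kind, in kcal/mol: 95.1 (electronic energy), 89.8 (with zero-point energy), 90.9 (enthalpy), 88.7 (free energy, harmonic, 1 atm), 88.7 (free energy, low modes after Grimme, 1 M). From 1 atm to 1 M neither free-energy barrier moves: in each reaction one species becomes one saddle point. The low modes' treatment after Grimme moves the first reaction's barrier by -0.1 and the second's by 0.0 kcal/mol in the last step, apart from the standard state.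

For the cyclopropane that hands H4 from C4 to C10, -5.1 kcal/mol is the first reaction's zero-point step; the 830 reactions from one molecule, where a hydrogen goes from carbon to carbon, have a median of -3.7, with the first tenth at -5.2 and the last at -2.7 kcal/mol: it lies between the two tenths. Turning to the triazole and the five atoms of its ring, among the 206 reactions from one molecule with no hydrogen among the atoms whose bonds form or break, whose changing bonds close a ring of five, the zero-point step has a median of -2.5 and its first and last tenth at -4.4 and -0.4 kcal/mol: the second reaction's, -5.3 kcal/mol, lies below the first. With the formaldehyde loss set beside the triazole splitting, zero-point energy shifts the first reaction's barrier by -5.1 and the second's by -5.3 kcal/mol: the two steps are about the same. We count the bonds to hydrogen off the drawings: five in the cyclopropane carbaldehyde, four in the aminotriazole. On the way of H4 across the cyclopropane, where C4-H4 breaks and C10-H4 forms, above 2,500 cm-1 the first reaction has five modes in the reactant and four at the saddle point, the second four and four; in both the first count equals the number of bonds to hydrogen atoms. Keeping the cyclopropane and the triazole in one line, of the two zero-point steps the modes above 2,500 cm-1 give -4.2 in the first reaction and -0.2 kcal/mol in the second, 4.0 kcal/mol apart, the lower in the first reaction; all other modes together give -0.9 in the first and -5.1 kcal/mol in the second. Against other pairs where one reaction moves a hydrogen and the other keeps its hydrogens in place, this pair's two zero-point steps are about the same; in 78 of 100 pairs of this kind the zero-point step is the lower where a hydrogen is among the atoms whose bonds form or break. Back at the question of formaldehyde loss and triazole splitting, in electronic energy the first reaction's barrier is the higher by 4.6 kcal/mol, in free energy (low modes after Grimme, 1 M) by 5.9 kcal/mol: the gap has grown by 1.3 kcal/mol.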